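For the step `CCC(=O)[C:9]1=[CH:4][C@H:5](c2ccccc2)[N:7]=[N:2][CH2:8]1>>CCC(=O)[C:9](/[CH:4]=[CH:5]\c1ccccc1)=[CH2:8].[N:7]#[N:2]`, how far along its path does the saddle point lie, and where does that place the step among others of its class?

Two bonds have to break, C5-N7 and C8-N2, and four others change their order: C5-C4 rises to a double bond, C9-C8 rises to a double bond, N2-N7 rises to a triple bond, and C4-C9 drops to a single bond. The step drawn here, read from left to right, is a retro-Diels-Alder loss of dinitrogen from a 3,6-dihydropyridazine to a diene.

No bond appears between two atoms that are unbonded in the reactant: every pair named here is already joined as drawn. The reactant is a six-membered ring with two adjacent nitrogens. Going round it, the ring atoms are C9, C4, C5, N7, N2 and C8, and C8 closes back onto C9. Inside the ring stand two double bonds, C9-C4 between carbons and N7-N2 between the nitrogens. The other four ring bonds are single.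

The two bonds that break sit on either side of the nitrogen pair, C5-N7 on one side and C8-N2 on the other. With both broken, N2 and N7 leave as dinitrogen, the second product, and the four carbons C8, C9, C4 and C5 remain as an open chain. That chain is the diene, with its double bonds C8-C9 and C4-C5 joined through the single bond C4-C9.

Now the groups at the reacting atoms. C5 carries the phenyl group and one hydrogen, and it is the one stereocentre of the reactant, which the diene no longer has. C8 is a methylene group with two hydrogens and no substituent, and it becomes the methylene end of the diene. So the two carbons that part from nitrogen differ as drawn. C4 carries one hydrogen. C9 carries no hydrogen: its substituent is a propanoyl group, an ethyl ketone joined through its carbonyl carbon, and this group stays on C9 in the diene. The ketone thus sits on the ring neighbour of C8, and two bonds from C5. In the diene the phenyl group stands at the C5 terminus and the methylene at the C8 terminus, and the double bond C4-C5 is drawn cis, with the phenyl group and C9 on the same side. The ethyl chain of the ketone and the phenyl ring stay as drawn on both sides.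

Energies are electronic, at B3LYP-D3(BJ)/def2-SVP in the gas phase, counted from the minimum at the reactant end of the path; how far a bond has come means the share made of its change in Wiberg bond order between the path's two ends. 7.5 kcal/mol is the barrier, -32.5 kcal/mol the reaction energy. The saddle point has C5-N7 at 1.99 Å (bond order 0.48) and C8-N2 at 1.67 Å (bond order 0.71). The 274 steps of its class, computed alike, have a median of 38% for how far the two breaking bonds have come at the saddle point, and eight of ten lie between 35% and 41%; here it is 36% on the mean: this step lies at the lower edge of that span, within a point of its end. These steps split at their median reaction energy, -31.5 kcal/mol: the more downhill half has its saddle points at a median of 38%, the other half at 39%: within a point of each other: in this class the two halves do not part; this step is of the more downhill half. Three classes, computed alike and ordered by their median reaction energies, each with that median and, behind it, the median of how far the bonds have come at its saddle points: this step's class, 274 steps: -31.5 kcal/mol, 38%; a 1,3-dipolar cycloaddition of an azimine to an alkene, 45 steps: -26.9 kcal/mol, 39%; a [1,5]-sigmatropic hydrogen shift, 508 steps: -3.4 kcal/mol, 49%. In this step's class the bonds have come within 3 points of the class's median in eight of ten or more of the steps: so much to allow for on a next step of the class.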